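`C[Si](C)(C)C[C:4]1=[CH:9][C@@H:6](C)[C:3](=[O:7])[CH2:5]1`

The carbonyl carbon C3 carries the oxygen O7 and sits in a five-membered ring between two neighbours. On one side stands C6, which bears a methyl group and a hydrogen. On the other side stands C5, a plain ring methylene. C6 is tied to C9, a carbon with one hydrogen, and C5 is tied to C4. A double bond joins C9 and C4, and C4 carries the one large substituent of the ring, a methylene with a trimethylsilyl group on it. So both ring bonds of the carbonyl carbon lead to carbons that lie one atom away from the double bond.

The reaction as drawn is `C[Si](C)(C)C[C:4]1=[CH:9][C@@H:6](C)[C:3](=[O:7])[CH2:5]1>>C[Si](C)(C)C[C:4](/[CH:9]=[CH:6]\C)=[CH2:5].[C-:3]#[O+:7]`.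

As drawn, from left to right, this step is a cheletropic loss of carbon monoxide from a cyclic ketone to a diene.

Reading the two sides against each other, C6-C3 breaks, C5-C3 breaks, and C3 leaves with O7 as carbon monoxide, with C3-O7 rising to a triple bond. In what remains of the ring, C6-C9 rises to a double bond, C4-C5 rises to a double bond, and C9-C4 drops to a single bond.

How high is the saddle point on this path? Does that height stay put when the kind of energy changes? And from where is the climb counted?

Throughout, energies are given in electronic energy at ωB97M-V/def2-TZVP//B3LYP-D3(BJ)/def2-SVP in the gas phase, unless something else is named, and a barrier is counted from the reactant at its lowest located minimum. The calculation finds a barrier in electronic energy above the reactant at its lowest located minimum at ωB97M-V/def2-TZVP//B3LYP-D3(BJ)/def2-SVP in the gas phase that comes to 59.6 kcal/mol for the loss of carbon monoxide from `C[C@@H]1C=C(C[Si](C)(C)C)CC1=O`.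

Now the other kinds of energy, one at a time. Zero-point energy is the vibrational energy that a molecule keeps even at absolute zero. With it included, the step shows a barrier in electronic energy with zero-point energy above the reactant at its lowest located minimum at ωB97M-V/def2-TZVP//B3LYP-D3(BJ)/def2-SVP in the gas phase that comes to 57.3 kcal/mol. Going from electronic energy to electronic energy with zero-point energy at B3LYP-D3(BJ)/def2-SVP in the gas phase lowers the barrier, counted from the reactant at its lowest located minimum, by 2.3 kcal/mol.

Enthalpy is the next kind, and here the step has a barrier in enthalpy above the reactant at its lowest located minimum at ωB97M-V/def2-TZVP//B3LYP-D3(BJ)/def2-SVP in the gas phase that comes to 57.6 kcal/mol. Going from electronic energy to enthalpy at B3LYP-D3(BJ)/def2-SVP in the gas phase lowers the barrier, counted from the reactant at its lowest located minimum, by 2.0 kcal/mol.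

Free energy comes next, with a barrier in free energy (harmonic, 1 atm) above the reactant at its lowest located minimum at ωB97M-V/def2-TZVP//B3LYP-D3(BJ)/def2-SVP in the gas phase that comes to 57.9 kcal/mol. Going from electronic energy to free energy (harmonic, 1 atm) at B3LYP-D3(BJ)/def2-SVP in the gas phase lowers the barrier, counted from the reactant at its lowest located minimum, by 1.7 kcal/mol. Treating the low modes after Grimme brings a barrier in free energy (low modes after Grimme, 1 atm) above the reactant at its lowest located minimum at ωB97M-V/def2-TZVP//B3LYP-D3(BJ)/def2-SVP in the gas phase that comes to 57.3 kcal/mol.

The standard state is the last setting to change. With the harmonic treatment, the other standard state gives a barrier in free energy (harmonic, 1 M) above the reactant at its lowest located minimum at ωB97M-V/def2-TZVP//B3LYP-D3(BJ)/def2-SVP in the gas phase that comes to 57.9 kcal/mol. With the low modes after Grimme, it gives a barrier in free energy (low modes after Grimme, 1 M) above the reactant at its lowest located minimum at ωB97M-V/def2-TZVP//B3LYP-D3(BJ)/def2-SVP in the gas phase that comes to 57.3 kcal/mol.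

Up to here, every count has started from the reactant at its lowest located minimum. The path also has a minimum of its own at its reactant end, and from that starting point the climb is a barrier in electronic energy above the minimum at the reactant end of the path at ωB97M-V/def2-TZVP//B3LYP-D3(BJ)/def2-SVP in the gas phase that comes to 59.4 kcal/mol.

Where does the step lead? It leads to carbon monoxide and the diene `C=C(/C=C\C)C[Si](C)(C)C`.

The path has a reaction energy in electronic energy between the minima at the two ends of the path at ωB97M-V/def2-TZVP//B3LYP-D3(BJ)/def2-SVP in the gas phase that comes to 25.2 kcal/mol.

The step shows a reaction energy in electronic energy between the minima at the two ends of the path at B3LYP-D3(BJ)/def2-SVP in the gas phase that comes to 28.3 kcal/mol.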